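In `CC[C:9](C(=O)OC)=[CH2:4]` the two alkene carbons are unlike. C9 carries an ethyl group and a methyl ester group and has no hydrogen, while C4 is a methylene end with two hydrogens. The carbonyl carbon of the ester stands directly on C9, so the carbon-carbon double bond and the carbonyl group are joined through one single bond. The other partner, `[CH:3]#[N+:8][NH-:6]`, is a chain of three heavy atoms. C3 carries one hydrogen and is triply bonded to N8, N8 bears a formal positive charge, and N6 carries one hydrogen and a formal negative charge. The two formal charges cancel, so this partner is neutral overall. Its two ends, C3 and N6, each bear a hydrogen and nothing else beyond the chain. The reaction as drawn joins these two ends to the alkene: `[CH:3]#[N+:8][NH-:6].CC[C:9](C(=O)OC)=[CH2:4]>>CC[C@@:9]1(C(=O)OC)[CH:3]=[N:8][NH:6][CH2:4]1`. Reading the atoms across the arrow, C3 ends up bonded to C9 and N6 ends up bonded to C4. The substituted alkene carbon thus meets the carbon end of the chain, and the methylene end meets the nitrogen end. C3-C9 and N6-C4 form in the same step. The product `CC[C@@:9]1(C(=O)OC)[CH:3]=[N:8][NH:6][CH2:4]1` has a five-membered ring, which runs C9, C3, N8, N6, C4 and back to C9. In it C9 is a stereocentre bonded to C3, C4, the ethyl group and the ester group. C3 keeps its hydrogen and is doubly bonded to N8, N6 keeps its hydrogen, and neither nitrogen bears a formal charge. At the transition state the reacting atoms form a ring of five atoms, and the ester carbonyl group is s-cis to the reacting C9-C4 double bond.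

No structure was relaxed in a solvent: each number there rests on single points at the gas-phase geometries and is set against the gas phase; energies are electronic, at B3LYP-D3(BJ)/def2-SVP, the barrier counted from the complex of the two partners; 0.5 kcal/mol or less counts as about the same. The calculation gives this step a barrier of 10.5 kcal/mol in the gas phase. In acetonitrile the conductor-like model lowers the barrier by 0.8 kcal/mol and SMD lowers it by 1.0 kcal/mol. In toluene the conductor-like model lowers the barrier by 0.5 kcal/mol and SMD lowers it by 0.8 kcal/mol: the first counts as about the same as in the gas phase. In the conductor-like model the barrier comes out about the same in acetonitrile and in toluene: 0.3 kcal/mol apart. Charges are IAO charges. The labelled atoms are C3, N8 and N6 of the three-atom chain and the alkene carbons C9 and C4: C3-C9 and N6-C4 are new bonds, C3-N8 drops to a double bond and C9-C4 drops to a single bond. Signs aside, the labelled atoms bear 0.21 e less charge at the transition state than at the reactant end of the path. Take 100 steps computed alike whose labelled atoms bear over 0.10 e less charge, signs aside, at the transition state: acetonitrile in the conductor-like model lowers the barrier in 31 of them, leaves it about the same in 36 and raises it in 33; this step is among the 31 with the lower barrier; in SMD acetonitrile lowers this step's barrier.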